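I write the step down: `[N-:9]=[N+:1]=[O:5].CC(=O)N(C)C[C:3]#[CH:7]>>CC(=O)N(C)C[c:3]1[o:5][n:1][n:9][cH:7]1`.

Bonds now. O5-C3 has to form, and N9-C7 has to form. I find no atom pair bonded on the left that is unbonded on the right. O5 is one end of the three-atom chain and N9 is the other, with N1 between them. C3 is the inner carbon of the alkyne and carries the methylene group on the amide nitrogen. C7 is the terminal carbon with its hydrogen. I follow the drawing: the oxygen end goes to the inner carbon, and the nitrogen end goes to the terminal carbon. The product carries a five-membered ring of C3, O5, N1, N9 and C7. The amide group stays as it is drawn.

As drawn, from left to right, this step is a 1,3-dipolar cycloaddition of nitrous oxide to an alkyne.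

Now the structures I work with. The saddle point and the minima on both sides were optimised at B3LYP-D3(BJ)/def2-SVP. At the saddle point the reacting atoms form a ring of five atoms. Every other level here is a single point on those geometries.

How high is the barrier at the level of the geometry? What does each of the other two levels give? How far does each stand from the geometry's own value? What happens to the reaction energy? I take these one at a time.

The setting, unless another is named: electronic energy, B3LYP-D3(BJ)/def2-SVP, the gas phase, with a barrier measured from the separated molecules.

I begin with the barrier, and the calculation gives a barrier that comes to 21.8 kcal/mol in electronic energy above the separated molecules at B3LYP-D3(BJ)/def2-SVP in the gas phase. Next on my list comes a barrier that comes to 22.1 kcal/mol in electronic energy above the separated molecules at PBE0-D3(BJ)/def2-SVP//B3LYP-D3(BJ)/def2-SVP in the gas phase. The third name differs in its basis set as well, and there I get a barrier that comes to 27.4 kcal/mol in electronic energy above the separated molecules at ωB97X-D/6-311+G(d,p)//B3LYP-D3(BJ)/def2-SVP in the gas phase.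

Now the two ends of the step. For the geometry's own level I write down a reaction energy of -47.7 kcal/mol in electronic energy between the separate, relaxed molecules of the two sides at B3LYP-D3(BJ)/def2-SVP in the gas phase. The second level gives a reaction energy of -53.4 kcal/mol in electronic energy between the separate, relaxed molecules of the two sides at PBE0-D3(BJ)/def2-SVP//B3LYP-D3(BJ)/def2-SVP in the gas phase. The third level gives a reaction energy of -47.1 kcal/mol in electronic energy between the separate, relaxed molecules of the two sides at ωB97X-D/6-311+G(d,p)//B3LYP-D3(BJ)/def2-SVP in the gas phase.

I return to the barrier on those geometries and take the levels in the same order. Going from B3LYP-D3(BJ)/def2-SVP to PBE0-D3(BJ)/def2-SVP//B3LYP-D3(BJ)/def2-SVP, in electronic energy in the gas phase, moves the barrier, counted from the separated molecules, by 0.3 kcal/mol: the two values count as about the same. I move on to the third level. Going from B3LYP-D3(BJ)/def2-SVP to ωB97X-D/6-311+G(d,p)//B3LYP-D3(BJ)/def2-SVP, in electronic energy in the gas phase, raises the barrier, counted from the separated molecules, by 5.6 kcal/mol.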